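A: Start from the drawing, `C[N:7]1C[C@H:5]1C#N`. It is a ring of three atoms: N7, C5 and a methylene carbon. N7 carries a methyl group. C5 carries a cyano group and the hydrogen H5.

B: And the product?

A: `C[NH+:7]1C[C-:5]1C#N`. The former H5 now sits on N7, which is drawn with a positive formal charge, and C5 is drawn with a negative one, still next to the cyano group. Two bonds change: C5-H5 breaks and N7-H5 forms.

B: C5 and N7 are already joined, so the reacting atoms C5, H5 and N7 close a ring of three atoms at the transition state. What would one expect from that?

A: The forecaster reasoned that H5 would have to pass through a tight triangle with awkward geometry for a proton shift. It reasoned that separating charge with nothing around the molecule to help should add further cost. The forecaster thought the cyano and methyl groups would not cancel that cost, so it expected a costly climb.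

B: And the position of the transition state?

A: The forecaster argued that a step with so costly a product should have a late transition state, with H5 expected to be close to nitrogen there. It expected the bond to carbon to loosen before the bond to nitrogen would close. The forecaster held that no intermediate could lie between the two structures, so the path should run in one stage.

B: Then let us walk the path. Conventions beforehand, please.

A: Two of them. For the energies, energies are given in electronic energy at B3LYP-D3(BJ)/def2-SVP in the gas phase, unless something else is named, and a barrier is counted from the minimum at the reactant end of the path. For the bonding, charges are IAO charges and bond orders are Wiberg bond orders in the IAO basis.

B: Where does H5 stand on the reactant side of the summit?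

A: According to the calculation, 23% into the stretch of the path in which the bonds change, the electronic energy at B3LYP-D3(BJ)/def2-SVP in the gas phase stands at 66.8 kcal/mol above the minimum at the reactant end of the path; N7-H5 is 1.46 Å long (bond order 0.19), C5-H5 is 1.18 Å long (0.72).

B: Next I would look at the summit itself. How high is it?

A: The calculation gives a barrier of 73.5 kcal/mol in electronic energy above the minimum at the reactant end of the path at B3LYP-D3(BJ)/def2-SVP in the gas phase. A second level on the same geometry gives a barrier of 73.2 kcal/mol in electronic energy above the minimum at the reactant end of the path at ωB97M-V/def2-TZVP//B3LYP-D3(BJ)/def2-SVP in the gas phase.

B: Against the guess?

A: On the height, the blind forecast of 48.0 kcal/mol for the barrier in electronic energy above the minimum at the reactant end of the path at B3LYP-D3(BJ)/def2-SVP in the gas phase came out 25.5 kcal/mol too low.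

B: Where on the path does that summit fall?

A: According to the calculation, the transition state comes at 47% of the stretch of the path in which the bonds change. On the position, the blind forecast that the transition state would be late does not hold: judged by how far the bond changes have come, the transition state is central.

B: Now the product side. Look at the same two distances around H5 again.

A: There, 76% into the stretch of the path in which the bonds change, the electronic energy at B3LYP-D3(BJ)/def2-SVP in the gas phase stands at 68.7 kcal/mol above the minimum at the reactant end of the path; N7-H5 is 1.08 Å long (bond order 0.73), C5-H5 is 1.57 Å long (0.16).

B: Do the two bonds change one after the other?

A: The calculation marks a midpoint for each: C5-H5 reaches half of its change at 44% of the stretch of the path in which the bonds change, and N7-H5 reaches half of its change at 46% of that stretch. On the sequence, the blind forecast that C5-H5 would change before N7-H5 along the path stays open: the calculation does not settle it.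

B: And is there any stop along the way?

A: On the shape of the path, the forecast that the path would run in one stage holds: the path runs in one stage.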